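Let us put the reaction on the board as drawn: `C[C:7](=[O:2])/[CH:4]=[CH:5]\[O:3][C:1](=O)c1cccnc1>>C/[C:7]([O:2][C:1](=O)c1cccnc1)=[CH:4]/[CH:5]=[O:3]`. On the left, C1 is the carbonyl carbon of an ester, bonded to O3, and it bears a 3-pyridyl ring. O3 sits on C5, C5 is double-bonded to C4, C4 is joined to C7, and C7 holds O2 as a carbonyl oxygen beside a methyl group. On the right, C1 is bonded to O2, and O3 is a carbonyl oxygen on C5. The acyl group moves from one oxygen to the other: O2-C1 forms and O3-C1 breaks in the same step. Along the chain, C7-C4 rises to a double bond and C5-O3 rises to a double bond, while O2-C7 drops to a single bond and C4-C5 drops to a single bond.

Our second member is `C[C:7](=[O:2])/[CH:4]=[CH:5]\[O:3][CH:1]=O`, with hydrogen on C1 in place of the ring and the rest of the molecule the same. The group we vary stands directly on C1, the one atom that gains a bond and loses a bond. What does the swap do to the barrier? How long are the two bonds at C1 at the saddle point in each member? Does either bond run ahead of the other? Where does each reaction end?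

Take the barrier. For the energies, barriers are counted from the reactant at its lowest located minimum; unless something else is named they are given in electronic energy, in the gas phase, at ωB97M-V/def2-TZVP//B3LYP-D3(BJ)/def2-SVP. Going to the two members, from the hydrogen member to the 3-pyridyl member the barrier in electronic energy above the reactant at its lowest located minimum at ωB97M-V/def2-TZVP//B3LYP-D3(BJ)/def2-SVP in the gas phase goes up by 4.0 kcal/mol, from 15.9 kcal/mol to 19.9 kcal/mol.

Now the saddle points. We start at O3-C1, the bond that breaks. Side by side, O3-C1 at the transition state of the hydrogen member, 1.70 Å, is shorter than that bond at the transition state of the 3-pyridyl member, 1.74 Å. Then we set the new bond, O2-C1, beside O3-C1 within each member. O2-C1 at the transition state of the 3-pyridyl member, 1.74 Å, and O3-C1, 1.74 Å, are about the same, and O2-C1 at the transition state of the hydrogen member, 1.71 Å, and O3-C1, 1.70 Å, are about the same.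

For progress along these bonds we turn to bond orders, and by bond order is meant the Wiberg bond order in the IAO basis, at B3LYP-D3(BJ)/def2-SVP. On that measure, at the transition state of the 3-pyridyl member, O3-C1 and O2-C1 are about equally far along. Across the pair, the two members are about the same in the share of its change in bond order that O2-C1 has made and the share of its change in bond order that O3-C1 has made, all at the transition state. And the place of the saddle point on the path? The transition state is central in both members.

Where does each reaction end? The reaction energy in electronic energy between the separate, relaxed molecules of the two sides at ωB97M-V/def2-TZVP//B3LYP-D3(BJ)/def2-SVP in the gas phase for the hydrogen member, 2.7 kcal/mol, is lower than that for the 3-pyridyl member, 5.3 kcal/mol.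

We take one more look at the two barriers: the barrier in electronic energy above the reactant at its lowest located minimum at B3LYP-D3(BJ)/def2-SVP in the gas phase for the hydrogen member, 14.5 kcal/mol, is lower than that for the 3-pyridyl member, 18.9 kcal/mol.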